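Two reactions lie in front of me: `N[C:15]#[N:10].[OH:9][N:14]=[O:6]>>N/[C:15](=[N:10]/[H])[N+:14]([O-:6])=[O:9]`, the first reaction, and `C[C:1](C)=[NH+:11][O-:2].C[C:5]#[CH:7]>>C[C:5]1=[CH:7][C:1](C)(C)[NH:11][O:2]1`, the second reaction. Which stands higher, the barrier for nitrous acid adding to cyanamide or the barrier for a nitrone closing a ring with propyne, and how far apart do the two stand as free energies?

I start on the left of the first reaction. Cyanamide is a short chain: an amino group on C15, and C15 tied to N10 by a triple bond. N10 is a bare end, with no hydrogen on it. Nitrous acid stands beside it. Its chain runs H9, O9, N14, O6. O9 is a hydroxyl oxygen on a single bond to N14. N14 carries O6 through a double bond. There are no formal charges anywhere on this side.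

Now the right side. I find N14 bound to C15, so N14-C15 forms. I find the former H9 on N10, so N10-H9 forms. H9 is gone from O9, so O9-H9 breaks. Next the nitrogen-oxygen bonds. N14-O9 rises to a double bond. N14-O6 drops to a single bond, and O6 now carries a negative charge, N14 a positive one. The two oxygens have traded places in the drawing. C15-N10 drops to a double bond. I take stock. C15 now bears the amino group, a nitro group through N14, and a double bond to N10, which holds the former H9. The amino group stays as it was, hydrogens included. The product is an open chain.

On to the second reaction. I read the nitrone from its carbon end. C1 bears a pair of methyl groups and a double bond to N11. N11 carries a hydrogen and a positive charge. O2 sits on N11 and carries the negative charge. Propyne is simple: a methyl group on C5, a triple bond from C5 to C7, a hydrogen on C7.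

Now its right side. C1-C7 forms. C5-O2 forms. I walk round the new connections: C1, C7, C5, O2, N11, and back to C1. That closes a five-membered ring. C1-N11 drops to a single bond. C5-C7 drops to a double bond. The formal charges are gone from the product. The hydrogens on N11 and C7 stay on their atoms, and so do those of the methyl groups.

I put the drawings next to each other. Each has a triple bond on the left and a double bond in its place on the right. Each builds two new bonds. In the first reaction one new bond joins nitrogen to carbon and the other goes to a hydrogen, which travels from oxygen to nitrogen. In the second reaction the new bonds are a carbon-carbon bond and a carbon-oxygen bond, and each hydrogen keeps its atom. The first reaction ends with a charge pair in an open chain. The second reaction starts with a charge pair and ends in a neutral ring. The groups differ as well: amino and nitro in one drawing, methyl in the other. Side by side on the page, in the first reaction a hydrogen is among the atoms whose bonds form or break, in the second reaction none is; both start from two molecules and end as one; the two are paired because their electronic barriers lie within 5.0 kcal/mol, their heavy atoms within three, they share no molecule and are not of one class.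

The level is ωB97M-V/def2-TZVP on geometries from B3LYP-D3(BJ)/def2-SVP in the gas phase throughout; each barrier is counted from the separated molecules. Zero-point and thermal terms come from a frequency calculation at B3LYP-D3(BJ)/def2-SVP, at 298.15 K. For the first reaction, in kcal/mol: 17.4 in electronic energy, 16.9 with zero-point energy, 16.0 as an enthalpy, 28.0 as a free energy (harmonic, 1 atm), 26.1 as a free energy (low modes after Grimme, 1 M). From electronic energy to free energy, the second reaction's barrier in kcal/mol reads 13.8 (electronic energy), 15.3 (zero-point energy added), 14.4 (enthalpy), 27.3 (free energy, harmonic, 1 atm), 25.2 (free energy, low modes after Grimme, 1 M). At 298.15 K a move of the standard state from 1 atm to 1 M takes 1.9 kcal/mol (RT ln 24.46) off both free-energy barriers: two molecules become one saddle point in each reaction. Apart from the standard state, the last step moves the first reaction's barrier by 0.0 and the second's by -0.2 kcal/mol: the low modes' treatment after Grimme.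

The first reaction's barrier is the higher by 3.6 kcal/mol in electronic energy; in free energy (low modes after Grimme, 1 M) no more than 1.0 kcal/mol lies between the two. Step by step, the first reaction's barrier less the second's changes by -2.0 with zero-point energy, by 0.0 on the way to enthalpy, by -0.9 on the way to free energy and by +0.2 kcal/mol in the last step: together -2.7 kcal/mol, from +3.6 kcal/mol in electronic energy to +0.9 kcal/mol in free energy (low modes after Grimme, 1 M); a plus raises the first reaction's barrier against the second's. Of the four steps zero-point energy moves the gap most; in 57 of every 100 pairs of this kind (a hydrogen at the changing bonds in one reaction alone; both from two molecules to one) chosen as this one is, computed alike, in which one step leads at all, the same step leads. Zero-point energy shifts the first reaction's barrier by -0.5 and the second reaction's by +1.5 kcal/mol; the lower of the two steps is the first reaction's.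

O9-H9, the bond that breaks, sits at the hydroxyl end of nitrous acid, on the oxygen that stands bound to N14. As drawn, the first reaction starts with three bonds to hydrogen, the second with eleven. The first reaction has three modes above 2,500 cm-1 in the two separate molecules and two at the saddle point; the second has eleven and eleven; in both the first count equals the number of bonds to hydrogen atoms; in the first reaction one bond to hydrogen breaks, O9-H9, and one such mode is missing at the saddle point; in the second reaction none breaks and none is missing. Of the two zero-point steps the modes above 2,500 cm-1 give -5.3 in the first reaction and +0.2 kcal/mol in the second, the lower in the first reaction; all other modes together give +4.8 in the first and +1.3 kcal/mol in the second. What the modes above 2,500 cm-1 take in the first reaction, all other modes together about give back. As in 67 of 100 pairs of this kind, the reaction with a hydrogen among the atoms whose bonds form or break has the lower zero-point step; this share is counted over all pairs of the kind, and asks only which zero-point step is the lower.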